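`CC(C)/[CH:8]=[S+:3]/[O-:4].C[C:6](C=O)=[CH2:7]`

An isopropyl group and one hydrogen sit on C8, which is double-bonded to S3, and S3 carries O4; a methyl group and an aldehyde group sit on C6, which is double-bonded to C7, a methylene end: `CC(C)/[CH:8]=[S+:3]/[O-:4].C[C:6](C=O)=[CH2:7]>>CC(C)[C@@H:8]1[S:3][O:4][CH2:7][C@@:6]1(C)C=O`. As drawn, from left to right, this step is a 1,3-dipolar cycloaddition of a sulfine (a thiocarbonyl oxide) to an alkene.

The left-hand molecule is the sulfine, a chain of three atoms, C8, S3 and O4, with a formal plus charge on S3 and a formal minus charge on O4. The right-hand molecule is methacrolein, an aldehyde in which C6, the carbon next to the carbonyl group, is the inner end of the alkene. The aldehyde group, the methyl group and the isopropyl group take no part in the bond changes. Two bonds form: C8-C6 joins the carbon of the sulfine to the inner alkene carbon, and O4-C7 joins the oxygen of the sulfine to the methylene end. C8-S3 drops to a single bond, and C6-C7 drops to a single bond. S3-O4 is drawn as a single bond on both sides, and the formal charges on S3 and O4 are gone from the product. At the saddle point the reacting atoms form a ring of five atoms, in an exo arrangement, with the aldehyde's carbonyl group s-trans to the reacting C6-C7 double bond. The product holds a saturated ring of five atoms, with S3 bonded to O4. In it, C6 is a quaternary carbon bearing the methyl and aldehyde groups, C8 bears the isopropyl group and its hydrogen, and C7 is a methylene bonded to oxygen.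

Counted from the separated molecules: electronic energies, gas phase, geometries from B3LYP-D3(BJ)/def2-SVP throughout. Between B3LYP-D3(BJ)/def2-SVP and B3LYP-D3(BJ)/def2-TZVP this step's barrier moves by +10.1 kcal/mol: from 4.7 kcal/mol to 14.8 kcal/mol. Over 423 steps of the class, computed alike, that change has a median of +9.3 kcal/mol; its middle eight tenths run from +7.8 kcal/mol to +11.0 kcal/mol: this step lies inside that span. What to allow for on a next step of this class computed alike: 1.7 kcal/mol around the barrier at B3LYP-D3(BJ)/def2-SVP with the class's median added, as in eight of ten or more of these steps. Tried on this step: 14.0 kcal/mol expected, 14.8 kcal/mol found at B3LYP-D3(BJ)/def2-TZVP: off by 0.8 kcal/mol, inside the allowance.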